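`O=C1CC[N+:2](=[CH2:4])[N-:7]1.N#CC[CH:8]=[CH2:9]>>N#CC[C@@H:8]1[CH2:4][N:2]2CCC(=O)[N:7]2[CH2:9]1`

`O=C1CC[N+:2](=[CH2:4])[N-:7]1.C[CH:8]=[CH2:9]>>C[C@@H:8]1[CH2:4][N:2]2CCC(=O)[N:7]2[CH2:9]1`

Read from left to right, both reactions drawn here are of one class: each is a 1,3-dipolar cycloaddition of an azomethine imine to an alkene.

Same in both: the dipole, a five-membered ring built from N2, N7, a carbonyl carbon and two methylene carbons. N7 is bonded to N2 and to the carbonyl carbon, and it carries the negative formal charge. N2 carries the positive one and holds C4, a methylene carbon outside the ring, by a double bond. Each alkene is terminal: C9 is the methylene end, C8 the substituted end. Two bonds form in the same step, C4-C8 and N7-C9. C4-N2 drops to a single bond, and so does C8-C9. The drawn products carry no formal charges.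

The one change is the group on C8. The cyanomethyl member has a methylene carbon there, bearing a cyano group; the methyl member has a methyl group. In each member the group stands directly on C8, an atom of the new bond C4-C8. Each product is bicyclic. A new five-membered ring runs through N2, C4, C8, C9 and N7, and it shares N2 and N7 with the old ring, whose carbonyl group remains. C8 is a stereocentre as drawn and keeps its group.

Both kinds of energy rest on the geometries computed at B3LYP-D3(BJ)/def2-SVP, and the harmonic frequencies are computed there too; gaps of 1.0 kcal/mol or less are left uncalled; the zero of both barriers is the separated molecules; the level and the medium stay the same throughout: B3LYP-D3(BJ)/def2-SVP, in the gas phase; to get the zero-point-corrected energy, the harmonic vibrations' zero-point energy is added to the electronic energy.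

The cyanomethyl member comes to a barrier of 5.3 kcal/mol in electronic energy, the methyl member to one of 7.9 kcal/mol; the cyanomethyl member's is the lower by 2.6 kcal/mol.

In the zero-point-corrected energy, the cyanomethyl member has a barrier of 7.1 kcal/mol and the methyl member one of 9.8 kcal/mol; between the two lies a gap of 2.7 kcal/mol, the cyanomethyl member being the lower.

The cyanomethyl member's barrier moves by +1.8 kcal/mol from electronic energy to the zero-point-corrected energy, the methyl member's by +1.9 kcal/mol; the methyl member's barrier less the cyanomethyl member's makes a gap of +2.6 kcal/mol before the change and of +2.7 kcal/mol after, a move of 0.1 kcal/mol.

Taking the counted pairs of the class together, 105 pairs of 134 reactions, a barrier's move has a median size of 1.6 kcal/mol, a gap's move one of 0.2 kcal/mol, and eight of ten gaps move by no more than 0.5 kcal/mol; the order that is called in electronic energy, in 79 pairs, stands in the zero-point-corrected energy in 79, is turned round in none and is too close to call in none; this pair is one of those counted.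

When a further pair of the class is taken up, the estimate of the gap in the zero-point-corrected energy is the gap in electronic energy, to within 0.5 kcal/mol in eight cases of ten; a barrier by itself moves by 1.6 kcal/mol in the median, at least twice as far as a gap (0.2 kcal/mol); how true the harmonic treatment is lies outside these numbers.

This pair's gap moves by 0.1 kcal/mol, within the allowance of 0.5 kcal/mol; the pair's order holds: the cyanomethyl member has the lower barrier in electronic energy and in the zero-point-corrected energy.

How often such an estimate holds was counted on some computed cases of the class; for further cases it may hold less often.

The members are compared by their endo transition states, and the exo ones are left out.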